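`C[S:7]CC1CC1.COC(=O)[CH2:4][Br:5]`

Start with what sits around the reacting atoms as drawn. C4 is a methylene carbon that carries Br5 and the ester group. S7 is the sulfur of a sulfide and carries a methyl group and a cyclopropylmethyl group. The ring of that group holds three carbons. The ester is a methyl ester. Drawn out with its labels, the reaction is `C[S:7]CC1CC1.COC(=O)[CH2:4][Br:5]>>COC(=O)[CH2:4][S@@+:7](C)CC1CC1.[Br-:5]`. The step drawn here, read from left to right, is a bimolecular alkylation of a sulfide by an alkyl halide to a sulfonium salt. S7-C4 forms and C4-Br5 breaks. Both partners are neutral as drawn, and the right-hand side carries a sulfonium cation and a bromide anion.

From these structures one would expect the sulfur to attack C4 from the side opposite the bromine. The forecaster reasoned that the path would pass through a single transition state. It reasoned that the two bonds would change essentially together. The forecaster argued that the ion pair should lie somewhat downhill, so the transition state should sit roughly midway. The forecaster thought the ester group next to C4 would ease the barrier. It judged that bromide would leave easily and that the two groups on sulfur would not get in the way of the attack.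

For the numbers that come, the level is B3LYP-D3(BJ)/ma-def2-SVP (with p functions on hydrogen) in a conductor-like polarizable continuum model of acetonitrile and the energies are given in electronic energy, unless something else is named; a barrier is counted from the complex of the two partners; the geometries were optimised in that medium too. For the bonds, the bond orders are of Wiberg's kind, in the IAO basis and the charges are IAO charges.

Now to the path itself, from the left-hand side of the drawing to the right. Across its whole length, the blind forecast that the path would run in one stage holds: the path runs in one stage. Where does the transition state lie? The transition state comes at 47% of the stretch of the path in which the bonds change. The blind forecast that the transition state would be central holds: the two forming and breaking bonds have made 47% of their change in bond order at the transition state, on average: by that measure (under 40% early, over 60% late) it is central; where it lies on the way, in per cent of the stretch, is another measure.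

For S7-C4 and C4-Br5, 49% into the stretch of the path in which the bonds change, the electronic energy at B3LYP-D3(BJ)/ma-def2-SVP (with p functions on hydrogen) in a conductor-like polarizable continuum model of acetonitrile stands at 11.6 kcal/mol above the complex of the two partners; S7-C4 is 2.44 Å long (bond order 0.41), C4-Br5 is 2.50 Å long (0.43). One figure here is a barrier of 18.4 kcal/mol in electronic energy above the complex of the two partners at ωB97M-V/def2-TZVP//B3LYP-D3(BJ)/ma-def2-SVP (with p functions on hydrogen) in a conductor-like polarizable continuum model of acetonitrile. Beside it stands a barrier of 11.6 kcal/mol in electronic energy above the complex of the two partners at B3LYP-D3(BJ)/ma-def2-SVP (with p functions on hydrogen) in a conductor-like polarizable continuum model of acetonitrile. The blind forecast of 16.0 kcal/mol for the barrier in electronic energy above the complex of the two partners at B3LYP-D3(BJ)/ma-def2-SVP (with p functions on hydrogen) in a conductor-like polarizable continuum model of acetonitrile lies 4.4 kcal/mol over the calculated value.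

Do the two bonds change together or one after the other? S7-C4 reaches half of its change at 55% of the stretch of the path in which the bonds change, and C4-Br5 reaches half of its change at 44% of that stretch. The blind forecast that the two bonds would change together along the path has the numbers leaning against it: they put C4-Br5 ahead, though not by enough on every measure for a firm call.

Then, for the same pair S7-C4 and C4-Br5, 95% into the stretch of the path in which the bonds change, the electronic energy at B3LYP-D3(BJ)/ma-def2-SVP (with p functions on hydrogen) in a conductor-like polarizable continuum model of acetonitrile stands at 1.3 kcal/mol below the complex of the two partners; S7-C4 is 1.96 Å long (bond order 0.86), C4-Br5 is 2.94 Å long (0.06). The point at 95% of that stretch is not the path's end: its energy stands 6.4 kcal/mol above the minimum at the product end of the path. The calculation gives a -7.7 kcal/mol reaction energy in electronic energy between the minima at the two ends of the path at B3LYP-D3(BJ)/ma-def2-SVP (with p functions on hydrogen) in a conductor-like polarizable continuum model of acetonitrile.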